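`C[C@H:3](c1cccc(C(F)(F)F)c1)[OH:1].C[N:4]=[CH2:9]>>C[C:3](c1cccc(C(F)(F)F)c1)=[O:1].C[NH:4][CH3:9]`

`C[C@@H:3](c1ccoc1)[OH:1].C[N:4]=[CH2:9]>>C[C:3](c1ccoc1)=[O:1].C[NH:4][CH3:9]`

The pair shown is made of two reactions of a single class: each time, from left to right as drawn, an uncatalysed transfer of two hydrogens from an alcohol to an imine.

The single change between the two structures is the ring on C3: a 3-(trifluoromethyl)phenyl ring in the 3-(trifluoromethyl)phenyl member, a 3-furyl ring in the 3-furyl member. The first is a six-membered carbon ring bearing a trifluoromethyl group; the second is a five-membered ring containing one oxygen atom. On the left-hand side of each reaction stand two molecules. One is an alcohol whose C3 holds a methyl group, the ring, H3 and O1, with H1 on O1. The other is the imine, with C9 doubly bonded to N4 and a methyl group on N4. On the right-hand side stand a ketone and an amine. In both members, H3-C9 and H1-N4 are new bonds, while H3-C3 and O1-H1 are lost. C3-O1 rises to a double bond, and C9-N4 drops to a single bond. The changed ring sits directly on C3 on both sides, bonded to the alcohol carbon on the left and to the carbonyl carbon on the right. It thus stands next to O1 and further off from N4 and C9, which belong to the other molecule on each side.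

Either member's reaction energy is a difference between the separate, relaxed molecules of the two sides: right-hand side less left-hand side; only the kind of energy changes; level and medium stay B3LYP-D3(BJ)/def2-SVP and the gas phase; the four numbers rest on the structures optimised at B3LYP-D3(BJ)/def2-SVP, on which the harmonic frequencies are computed at the same level; a difference of 1.0 kcal/mol or less is too close to call; above that, the lower reaction energy is the more negative or less positive one; the zero-point-corrected energy of a molecule is its electronic energy together with what its harmonic vibrations hold at absolute zero.

The 3-(trifluoromethyl)phenyl member's reaction energy in electronic energy amounts to -14.5 kcal/mol, the 3-furyl member's to -16.2 kcal/mol: the 3-furyl member is lower in reaction energy by 1.7 kcal/mol.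

In the zero-point-corrected energy the 3-(trifluoromethyl)phenyl member shows a reaction energy of -14.1 kcal/mol, the 3-furyl member one of -16.0 kcal/mol, so that the 3-furyl member lies 1.9 kcal/mol lower.

Run the 3-furyl member's reaction forwards and the 3-(trifluoromethyl)phenyl member's backwards, on paper: the energy of that exchange is the 3-furyl member's reaction energy less the 3-(trifluoromethyl)phenyl member's.

The 3-(trifluoromethyl)phenyl member's reaction energy shifts by +0.4 kcal/mol between electronic energy and the zero-point-corrected energy; the 3-furyl member's shifts by +0.2 kcal/mol; the difference between the two changes by 0.2 kcal/mol, from -1.7 kcal/mol to -1.9 kcal/mol.

Within the class (136 counted pairs from 126 reactions), signs aside, the median is 0.3 kcal/mol for a reaction energy's shift and 0.2 kcal/mol for a difference's change, and 0.3 kcal/mol bounds the change in eight pairs out of ten; of 93 pairs with a lower member in electronic energy, that member is still the lower in the zero-point-corrected energy in 92, the other one in none, and the call is too close in 1; the pairs counted for the class include this pair.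

Given a further pair from this class, the difference in the zero-point-corrected energy can be put equal to the one in electronic energy, a rule that is off by 0.3 kcal/mol or less eight times out of ten; the ranking is kept in 92 of 93 ranked pairs; single reaction energies are shifted more, but less than twice as much: 0.3 kcal/mol against 0.2 kcal/mol in the median; the accuracy of the harmonic treatment is not what these counts test.

The rule, applied to this pair, misses by 0.2 kcal/mol, within the 0.3 kcal/mol allowed; and the 3-furyl member keeps the lower reaction energy from electronic energy to the zero-point-corrected energy.

How often such an estimate holds was counted on some computed cases of the class; for further cases it may hold less often.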